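The forecaster thought first that both molecules in `COC[N:3]=[N+:4]=[N-:2].FC(F)(F)C[C:7]#[CH:8]>>COC[n:3]1[n:4][n:2][cH:8][c:7]1CC(F)(F)F` would be unactivated. It reasoned that the azide would bring only an alkyl-type substituent to the step.

As drawn, from left to right, this step is a 1,3-dipolar cycloaddition of an azide to an alkyne.

Partner A is `COC[N:3]=[N+:4]=[N-:2]`, which bears N2, N3 and N4, and partner B is `[CH:8]#[C:7]CC(F)(F)F`, which bears C7 and C8. Read off the drawing, two new bonds must form, N3-C7 and N2-C8. N3 carries the methoxymethyl group, C7 carries the trifluoroethyl group, and C8 carries the hydrogen of the alkyne end. N2 is the terminal nitrogen of the azide, and N4 stands between N2 and N3. The product is a five-membered ring of three nitrogens and two carbons, and its two substituents are bonded to neighbouring ring atoms.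

Which of the two forming bonds should be the shorter at the transition state? The forecaster reasoned that the trifluoroethyl group would pull electron density from the alkyne and lower its orbitals. It expected this to favour attack by the terminal nitrogen N2 on C8, mistaking N2 for the nucleophilic end, which in an azide is the substituted nitrogen, here N3. N3-C7 should be held back by the substituents on both of its atoms, and by the same mistake the forecaster took N3 for the less nucleophilic nitrogen. The forecaster concluded that N2-C8 would be somewhat shorter than N3-C7.

How high should the climb be? The forecaster assumed that a step joining two molecules would lose entropy, and that this loss would add to the electronic barrier once free energy is counted. It reasoned that the unactivated partners and the placing of both substituents on neighbouring ring atoms would also keep the barrier up.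

What should the transition state look like? The forecaster pictured both bonds still long and the ring still unformed. It concluded that the transition state would lie early.

The calculation takes up these questions with the energies. For all that comes, the setting, unless another is named: free energy (harmonic, 1 M), ωB97M-V/def2-TZVP//B3LYP-D3(BJ)/def2-SVP, the gas phase, with a barrier measured from the separated molecules. The whole step carries a reaction energy of -59.1 kcal/mol between the separate, relaxed molecules of the two sides, in free energy (harmonic, 1 M) at ωB97M-V/def2-TZVP//B3LYP-D3(BJ)/def2-SVP in the gas phase.

Which pair of frontier orbitals stands closer? The gap from the HOMO of partner B to the LUMO of partner A at B3LYP-D3(BJ)/def2-SVP, 7.0 eV, is smaller than the gap from the HOMO of partner A to the LUMO of partner B at B3LYP-D3(BJ)/def2-SVP, 7.9 eV.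

How much does each partner pay to reach the saddle point? The electronic distortion energy of partner B at B3LYP-D3(BJ)/def2-SVP in the gas phase, 7.8 kcal/mol, is smaller than that of partner A, 20.7 kcal/mol. The electronic barrier is built from these terms: the 20.7 kcal/mol of electronic energy to distort partner A, the 7.8 kcal/mol of electronic energy to distort partner B and the electronic interaction energy of -15.9 kcal/mol between them add up to the barrier of 12.6 kcal/mol in electronic energy above the separated molecules at B3LYP-D3(BJ)/def2-SVP in the gas phase.

The free-energy barrier is the remaining question on height. Turning to free energy, the calculation gives a 30.3 kcal/mol barrier above the separated molecules, in free energy (harmonic, 1 M) at ωB97M-V/def2-TZVP//B3LYP-D3(BJ)/def2-SVP in the gas phase. The blind forecast of 32.0 kcal/mol for the barrier in free energy (harmonic, 1 M) above the separated molecules at ωB97M-V/def2-TZVP//B3LYP-D3(BJ)/def2-SVP in the gas phase was 1.7 kcal/mol too high, which counts as a hit.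

Now the geometry of the saddle point. The structure has a single imaginary frequency of 434i cm-1. The two new bonds share that motion. Of the stretching of the two forming bonds in the imaginary mode, N2-C8 makes up 61%.

The optimised structure has N3-C7 measuring 2.20 Å at the transition state; the forecast of 2.30 Å for N3-C7 was 0.10 Å too long, which counts as a hit. For the other forming bond it has N2-C8 measuring 2.17 Å; the forecast of 2.15 Å for N2-C8 was 0.02 Å too short, which counts as a hit. The finished ring has N3-C7 measuring 1.36 Å at the product end of the path and N2-C8 measuring 1.36 Å.

The last question concerns the bonding at the saddle point. The charges are IAO charges and the bond orders are of Wiberg's kind, in the IAO basis, at B3LYP-D3(BJ)/def2-SVP. The forming bonds stand at an N3-C7 bond order of 0.26 at the transition state and an N2-C8 bond order of 0.31. Within the partners the structure has an N4-N2 bond order of 2.13 and a C7-C8 bond order of 2.55. N3-C7 has made 21% of its change in bond order, and N2-C8 has made 23% of its change in bond order. On average the two forming bonds stand at 22% of their change in bond order. At the transition state, N2-C8 and N3-C7 are about equally far along. Along the path the bonds change in one stage. The blind forecast that the transition state would be early holds: this is an early transition state.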